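At first sight of the structures the forecaster thought of an aldehyde whose oxygen was tied up with a borane. The step as drawn runs `C[C@@H](c1cccc(C#N)c1)[CH:6]=[O+:1][BH3-:7]>>C[C@@H](c1cccc(C#N)c1)[CH2:6][O:1][BH2:7]`. As drawn, from left to right, this step is a hydride shift from boron to carbon in the Lewis adduct of a borane and a carbonyl compound.

Reading the drawing from left to right, O1 has a double bond to C6 and a single bond to B7, with a formal plus charge on O1 and a formal minus charge on B7. B7 carries H7 and two further hydrogens. C6 is joined to a stereogenic carbon that bears a methyl group and an aryl ring, and that ring carries a cyano group. On the right, the former H7 sits on C6, O1 has single bonds to C6 and B7, and B7 keeps two hydrogens. H7-C6 forms, B7-H7 breaks and C6-O1 drops to a single bond.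

The forecaster reasoned that a borane on the oxygen would leave C6 strongly electrophilic. It expected boron to give up H7 easily once negative charge could flow onto oxygen. The forecaster thought that H7 would already be held close to C6. It reasoned that the tight cyclic path would add to the barrier, and it reasoned that the activated carbonyl would keep that addition in check. The forecaster judged the cyano group too remote to change the picture, and it judged the methyl group a weak donor. The barrier would then be a matter of weighing those effects. It expected the step to run strongly downhill, so it reasoned that the transition state should not be late. The forecaster expected B7-H7 to stretch moderately, and it expected H7-C6 to remain long. The forecaster concluded that the hydride would stand roughly midway, and it judged the transition state central.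

Now for the calculation. Unless the sentence names something else, read every energy as electronic energy at ωB97M-V/def2-TZVP on geometries from B3LYP-D3(BJ)/def2-SVP in the gas phase and every barrier as measured from the reactant at its lowest located minimum. In the calculation, on the geometries optimised at B3LYP-D3(BJ)/def2-SVP, the saddle point's and those of the minima on both sides, the barrier in electronic energy above the reactant at its lowest located minimum in the gas phase comes to 16.7 kcal/mol at B3LYP-D3(BJ)/def2-SVP, 15.3 kcal/mol at B3LYP-D3(BJ)/def2-TZVP, 15.7 kcal/mol at M06-2X/6-31G(d), 14.7 kcal/mol at ωB97X-D/def2-TZVP and 14.6 kcal/mol at ωB97M-V/def2-TZVP. The blind forecast of 12.0 kcal/mol for the barrier in electronic energy above the reactant at its lowest located minimum at ωB97M-V/def2-TZVP//B3LYP-D3(BJ)/def2-SVP in the gas phase turned out 2.6 kcal/mol too low.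

At the other end of the path lies the product, and the calculation assigns the step a -40.0 kcal/mol reaction energy in electronic energy between the reactant and the product, each at its lowest located minimum at ωB97M-V/def2-TZVP//B3LYP-D3(BJ)/def2-SVP in the gas phase. Solvent is the next question for a synthetic chemist. Going from the gas phase to the SMD (solvation model based on density) continuum model of toluene at B3LYP-D3(BJ)/def2-SVP, in electronic energy, raises the barrier, counted from the reactant at its lowest located minimum, by 1.4 kcal/mol. Going from the gas phase to the SMD (solvation model based on density) continuum model of acetonitrile at B3LYP-D3(BJ)/def2-SVP, in electronic energy, raises the barrier, counted from the reactant at its lowest located minimum, by 3.4 kcal/mol.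

What does the saddle point itself look like? The path runs in one stage, over a saddle point with a single imaginary frequency of 249i cm-1. Boron carries H7 in the reactant, with a B7-H7 distance of 1.22 Å at the reactant end of the path. The optimised saddle point has a B7-H7 distance of 1.24 Å at the transition state. As for the bond to boron, the forecast of 1.38 Å for B7-H7 turned out 0.14 Å too long. Over on the carbon side, the same structure has an H7-C6 distance of 2.11 Å. The forecast of 1.40 Å for H7-C6 turned out 0.71 Å too short. The finished bond comes to an H7-C6 distance of 1.10 Å at the product end of the path. H7-C6 makes up 99% of the stretching of the two forming and breaking bonds in the imaginary mode, and B7-H7 makes up 1% of the stretching of the two forming and breaking bonds in the imaginary mode.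

Lengths are one measure, and electrons are another. By bond order is meant the Wiberg bond order in the IAO basis, by charge the IAO charge, at B3LYP-D3(BJ)/def2-SVP. The two bonds that share H7 appear with B7-H7 with a bond order of 0.89 at the transition state and H7-C6 with a bond order of 0.05. Around the oxygen, the saddle point has C6-O1 with a bond order of 1.56 and B7-O1 with a bond order of 0.52. Boron shows a charge of -0.25 e on B7 at the reactant end of the path, then a charge of -0.19 e on B7 at the transition state. The migrating atom shows a charge of -0.02 e on H7 at the reactant end of the path, then a charge of -0.03 e on H7 at the transition state. The receiving carbon shows a charge of 0.28 e on C6 at the reactant end of the path, then a charge of 0.33 e on C6 at the transition state.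

How far along is the hydrogen transfer at the top of the climb? H7-C6 has made 3% of its change in bond order, and B7-H7 has made 8% of its change in bond order. On average the two forming and breaking bonds stand at 5% of their change in bond order. The blind forecast that the transition state would be central does not hold: the transition state is early.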